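The forecaster pictured a single transition state for the step `CC[N+:3](=[CH2:4])[O-:6].C[C:1]#[C:8]c1ccccn1>>CC[N:3]1[CH2:4][C:8](c2ccccn2)=[C:1](C)[O:6]1`. As drawn, from left to right, this step is a 1,3-dipolar cycloaddition of a nitrone to an alkyne. Partner A is `[CH2:4]=[N+:3]([O-:6])CC`, which bears N3, C4 and O6, and partner B is `C[C:1]#[C:8]c1ccccn1`, which bears C1 and C8.

The drawn structures fix the frame. Partner A has an ethyl group on N3, and C4 carries two hydrogens and no other substituent. Partner B has a methyl group on C1 and a pyridyl ring on C8. C4-C8 and O6-C1 are the two new bonds, and they close a ring of five atoms: N3, C4, C8, C1 and O6. In the same step C4-N3 drops to a single bond and C8-C1 drops to a double bond, while the formal charges on N3 and O6 are gone from the product.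

The forecaster reasoned that the pyridyl ring would conjugate with the triple bond and withdraw electron density. It reasoned that this would lower the acceptor orbital and place the larger coefficient on C1, the carbon remote from the ring. The forecaster argued that O6, as the more electron-rich terminus, would be drawn toward C1. It also argued that C4 would bond to C8, where developing negative character could spread into the ring. The forecaster judged this polarisation to be moderate, and it thought that the methyl group on C1 would resist the approach of O6. The two new distances were therefore expected to lie close together, with O6-C1 the shorter of the two.

For the height of the barrier, the internal triple bond was expected to be sluggish. The forecaster reasoned that the methyl group would add cost and raise the acceptor orbital. Bending the linear alkyne toward its product shape should also cost distortion energy. Against that should stand the easily distorted partner A, with its unsubstituted C4, and the conjugative help of the ring. The forecaster inferred its estimate of the barrier from this balance. The forecaster pictured a central transition state, with the alkyne noticeably bent.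

The geometry of the new bonds comes first. The optimised transition state has a C4-C8 distance of 2.18 Å at the transition state. The forecast of 2.24 Å for C4-C8 turned out 0.06 Å too long, which counts as a hit. For the bond on the oxygen side, the same structure shows an O6-C1 distance of 2.11 Å. The forecast of 2.18 Å for O6-C1 turned out 0.07 Å too long, which counts as a hit. The closed ring has a C4-C8 distance of 1.51 Å at the product end of the path and an O6-C1 distance of 1.36 Å.

The next question is how far each bond has come, and here by bond order is meant the Wiberg bond order in the IAO basis, by charge the IAO charge, at B3LYP-D3(BJ)/def2-SVP. The transition state carries a C4-C8 bond order of 0.33 at the transition state and an O6-C1 bond order of 0.31. C4-C8 has made 33% of its change in bond order, and O6-C1 has made 29% of its change in bond order. The bonds already present in the partners stand at a C4-N3 bond order of 1.41, a C8-C1 bond order of 2.35 and an N3-O6 bond order of 1.22. The pair of new bonds has a synchronicity of 0.92 at the transition state, and C4-C8 and O6-C1 are about equally far along at the transition state. The two forming bonds have made 31% of their change in bond order on average at the transition state. The blind forecast that the transition state would be central does not hold: the transition state is early.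

Charge is the next matter. Partner A has given up 0.05 e of charge at the transition state, and partner B has taken up 0.05 e of charge at the transition state.

The energies of the step close the account. Unless something else is named, barriers are counted from the complex of the two partners and given in electronic energy, in the gas phase, at ωB97M-V/def2-TZVP//B3LYP-D3(BJ)/def2-SVP. The cost of reshaping the two molecules comes first: the electronic distortion energy of partner A at B3LYP-D3(BJ)/def2-SVP in the gas phase, 12.4 kcal/mol, and that of partner B, 12.1 kcal/mol, are about the same. Against this cost stands an electronic interaction energy of -19.2 kcal/mol between the two distorted partners at the transition state at B3LYP-D3(BJ)/def2-SVP in the gas phase. The calculation gives the whole step as a -44.3 kcal/mol reaction energy in electronic energy between the minima at the two ends of the path at ωB97M-V/def2-TZVP//B3LYP-D3(BJ)/def2-SVP in the gas phase. One barrier in the calculation is a barrier of 5.4 kcal/mol in electronic energy above the separated molecules at B3LYP-D3(BJ)/def2-SVP in the gas phase. The barrier at the centre of this account is a barrier of 19.1 kcal/mol in electronic energy above the complex of the two partners at ωB97M-V/def2-TZVP//B3LYP-D3(BJ)/def2-SVP in the gas phase. The blind forecast of 18.0 kcal/mol for the barrier in electronic energy above the complex of the two partners at ωB97M-V/def2-TZVP//B3LYP-D3(BJ)/def2-SVP in the gas phase turned out 1.1 kcal/mol too low, which counts as a hit.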